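Let us start with what stands on the board: `CC/[N:1]=[C:5](\C)[O:4][C:7](=O)c1ccncc1>>CC[N:1]([C:5](C)=[O:4])[C:7](=O)c1ccncc1`. Reading the left side, N1 carries an ethyl group and is double-bonded to C5, C5 carries a methyl group and O4, and O4 is joined to the carbonyl carbon C7, which carries the 4-pyridyl ring. Reading across, N1-C7 forms and O4-C7 breaks. C5-O4 rises to a double bond and C5-N1 drops to a single bond. Our second member is `CC/[N:1]=[C:5](\C)[O:4][C:7](=O)COC(C)=O`, the acetoxymethyl member, where an acetoxymethyl chain stands on C7 in place of the ring. The one change sits on C7 itself, the atom where one bond forms and one breaks.

What would we look for from the structures alone? The forecaster reasoned that each group would act on the electrophilicity of C7 and on the cost of taking C7 towards tetrahedral. The forecaster argued that the electron-poor ring would make C7 a good electrophile. The forecaster reasoned that conjugation of the carbonyl with the ring would be partly lost at the transition state, and that the two effects would partly cancel. The acetoxymethyl chain should have no conjugation to lose. The forecaster expected its oxygen to withdraw density inductively from C7. The forecaster concluded that the acetoxymethyl member would have the lower barrier, and it guessed how wide the gap would be.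

The level is ωB97M-V/def2-TZVP//B3LYP-D3(BJ)/def2-SVP in the gas phase, the energies are given in electronic energy and a barrier is counted from the reactant at its lowest located minimum, unless something else is named. On the direction of the effect: the blind forecast that the acetoxymethyl member would have the lower barrier holds: the barrier in electronic energy above the reactant at its lowest located minimum at ωB97M-V/def2-TZVP//B3LYP-D3(BJ)/def2-SVP in the gas phase for the 4-pyridyl member, 20.5 kcal/mol, is higher than that for the acetoxymethyl member, 18.3 kcal/mol. The blind forecast of 2.0 kcal/mol for the gap by which the acetoxymethyl member would lie below the other, both barriers taken in electronic energy above the reactant at its lowest located minimum at ωB97M-V/def2-TZVP//B3LYP-D3(BJ)/def2-SVP in the gas phase, came out 0.2 kcal/mol too small, which counts as a hit. Going from the acetoxymethyl chain to the 4-pyridyl ring on C7, the barrier in electronic energy above the reactant at its lowest located minimum at ωB97M-V/def2-TZVP//B3LYP-D3(BJ)/def2-SVP in the gas phase of the 4-pyridyl member lies 2.2 kcal/mol above that of the acetoxymethyl member.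

Now we turn to the two transition states. Charges are IAO charges and bond orders are Wiberg bond orders in the IAO basis, at B3LYP-D3(BJ)/def2-SVP. The group stands on C7, and the bonds to ask about are N1-C7, the new one, and then O4-C7, the one that breaks. The two members are about the same in the share of its change in bond order that N1-C7 has made, the share of its change in bond order that O4-C7 has made, the charge on N1, the charge on O4 and the charge on C7, all at the transition state. Within each member we can ask how the two bonds stand against each other: O4-C7 and N1-C7 are about equally far along at the transition state of the 4-pyridyl member, and at the transition state of the acetoxymethyl member, O4-C7 and N1-C7 are about equally far along. Along the path, the transition state is central in both members.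

Where does the step end? The reaction energy in electronic energy between the reactant and the product, each at its lowest located minimum at ωB97M-V/def2-TZVP//B3LYP-D3(BJ)/def2-SVP in the gas phase for the acetoxymethyl member, -18.0 kcal/mol, is lower than that for the 4-pyridyl member, -14.2 kcal/mol. Before we leave the board, we set the two barriers side by side once again: the barrier in electronic energy above the reactant at its lowest located minimum at B3LYP-D3(BJ)/def2-SVP in the gas phase for the acetoxymethyl member, 15.9 kcal/mol, is lower than that for the 4-pyridyl member, 19.6 kcal/mol.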